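In `C/[CH:8]=[CH:4]\N.N=[C:2]=[O:9]>>[H]/N=[C:2]1\[O:9][CH:4](N)[CH:8]1C`, the bonds to be made are C8-C2 and C4-O9, and C4-C8 and C2-O9 are the double bonds that end as single bonds. The steps of one class all share one pattern of changing bonds between the same elements; in this step a carbon-carbon bond forms, a carbon-oxygen bond forms, a carbon-carbon double bond becomes a single bond and a carbon-oxygen double bond becomes a single bond; the members are steps that start from two molecules, taken from a public data set and computed anew. Of a structure only the changing bonds, and which of them have an atom in common, decide on membership; 10 non-hydrogen atoms is the largest member's size. One partner, `C/[CH:8]=[CH:4]\N`, is an enamine with three carbons: its double bond joins C4, which bears the amino group and one hydrogen, to C8, which bears the methyl group and one hydrogen, and as drawn the methyl and amino groups stand on the same side of that double bond. The other partner, `N=[C:2]=[O:9]`, is isocyanic acid, in which the central carbon C2 is double-bonded to O9 on one side and to an imino nitrogen carrying one hydrogen on the other. Each alkene carbon of the enamine meets one end of the C2-O9 double bond. At the saddle point the reacting atoms C2, O9, C4 and C8 form a ring of four atoms. In the product `[H]/N=[C:2]1\[O:9][CH:4](N)[CH:8]1C`, a four-membered ring runs through C2, O9, C4 and C8; C2 now bears the ring oxygen, C8 and an exocyclic imino group, C4 bears the ring oxygen, the amino group and one hydrogen, and C8 bears C2, the methyl group and one hydrogen. Both barriers are electronic energies in the gas phase, counted from the separated molecules, on geometries from B3LYP-D3(BJ)/def2-SVP. From M06-2X/def2-TZVP to ωB97M-V/def2-TZVP this step's barrier goes from 25.9 kcal/mol to 24.4 kcal/mol: by -1.5 kcal/mol. In its class, 193 steps computed alike, the same change comes to -1.5 kcal/mol in the median and to between -2.3 kcal/mol and -0.9 kcal/mol in eight of ten: this step lies inside that span. The barrier at ωB97M-V/def2-TZVP of a next step computed alike is estimated by its barrier at M06-2X/def2-TZVP with the class's median added, give or take 0.8 kcal/mol: it held in eight of ten or more of these steps. If nothing is added, this step's barrier at M06-2X/def2-TZVP is 1.5 kcal/mol off the one at ωB97M-V/def2-TZVP; the class's median added gives a sum of 24.4 kcal/mol, 0.0 kcal/mol away: within the allowance. This step is itself among the 193 steps counted.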